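`N#CC[S@:1]([S:4][CH3:7])=[O:5]>>[CH2:7]=[S:4].N#CC[S:1][OH:5]`

`C[S@@:1]([S:4][CH3:7])=[O:5]>>[CH2:7]=[S:4].C[S:1][OH:5]`

Read from left to right, both reactions drawn here are of one class: each is a syn elimination of a thiosulfinate over five centres, giving a thiocarbonyl compound and a sulfenic acid.

The single change between the two structures is the group on S1: the cyanomethyl member carries a cyanomethyl group there, the methyl member a methyl group. In each reactant, S1 is bonded to O5, to this varied group and to S4, and S4 is bonded to the methyl carbon C7, which bears H7. The varied group therefore stands directly on S1, an atom that loses its bond to S4; in the cyanomethyl member, the cyano group is attached to the methylene carbon bonded to S1. Both members change the same bonds: H7-C7 breaks, H7-O5 forms, S4-S1 breaks, C7-S4 rises to a double bond and S1-O5 drops to a single bond. Both members give thioformaldehyde, from C7 and S4, and a sulfenic acid, in which S1 keeps the varied group and O5 bears the former H7.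

No lower barrier is named where the two lie within 1.0 kcal/mol; the zero of both barriers is the reactant at its lowest located minimum; all barriers here come from one level, B3LYP-D3(BJ)/def2-SVP, in the gas phase; one set of geometries, from B3LYP-D3(BJ)/def2-SVP, serves both kinds of energy, and the harmonic frequencies come from there too; a free energy here means 298.15 K and an ideal gas at 1 atm for every molecule. In electronic energy the barrier is 18.9 kcal/mol for the cyanomethyl member and 17.1 kcal/mol for the methyl member, a gap of 1.8 kcal/mol with the methyl member as the lower. In free energy, the cyanomethyl member has a barrier of 15.5 kcal/mol and the methyl member one of 14.2 kcal/mol: the two lie 1.3 kcal/mol apart, and the methyl member has the lower barrier. The cyanomethyl member's barrier moves by -3.4 kcal/mol from electronic energy to free energy, the methyl member's by -2.9 kcal/mol; the gap, the methyl member's barrier less the cyanomethyl member's, goes from -1.8 kcal/mol to -1.3 kcal/mol: a move of 0.5 kcal/mol. Among 64 counted pairs that 51 reactions of the class form, a gap moves by 0.4 kcal/mol in the median where a barrier moves by 3.3 kcal/mol (sizes alone), and by 0.7 kcal/mol or less in eight pairs of ten; counted over the 32 pairs whose gap is called in electronic energy: the same order in free energy in 23, the other order in none, too close to call in 9; the count holds this pair too. For a further pair of this class, the estimate of the gap in free energy is the gap in electronic energy, to within 0.7 kcal/mol in eight cases of ten; a barrier by itself moves by 3.3 kcal/mol in the median, at least twice as far as a gap (0.4 kcal/mol); how true the harmonic treatment is lies outside these numbers. With 0.5 kcal/mol, the move of this pair's gap lies within the 0.7 kcal/mol that eight of ten keep; the methyl member has the lower barrier in electronic energy and in free energy alike: the order holds.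

How often such an estimate holds was counted on some computed cases of the class; for further cases it may hold less often.

The def2-SVP basis is too small for the bonds of oxidised sulfur. Outside that comparison, on the same geometries, the more reliable ωB97M-V/def2-TZVP gives electronic barriers of 29.5 kcal/mol for the cyanomethyl member and 28.3 kcal/mol for the methyl member.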